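I take the reaction as drawn: `n1[nH]nnc1NC(=O)c1c([c:6]cc(c1)SC)OC[CH:8]=[CH2:7]>>n1nc(NC(c2c3OC[C@H:8]([c:6]3cc(c2)SC)[CH2:7])=O)n[nH]1`. C6 is the radical carbon of the benzene ring. One ring neighbour of C6 bears the allyloxy oxygen, and the other bears a hydrogen. The amide group and the methylthio group sit on other ring carbons, neither of them next to C6. In the allyl group, C8 bears one hydrogen and is bonded to the methylene next to the oxygen. C7 is the terminal methylene.

The change drawn is a closure of a five-membered ring by an aryl radical onto an allyl group.

Now I list the changes. One bond forms, C8-C6, and nothing drawn breaks. C7-C8 falls to a single bond. In the product, C7 carries the radical, and a five-membered ring is fused to the benzene ring.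

That leaves me with open questions. How far apart are C8 and C6 in the transition state? How much has C7-C8 stretched there? How high does the barrier lie? Where does the step come out?

I begin with the reactant, and I read C7-C8 measuring 1.32 Å at the path's start. Next I turn to the saddle point. The calculation places C8-C6 measuring 2.33 Å at the saddle point, beside C7-C8 of length 1.34 Å in the transition state. I set the product next to these pictures, with C8-C6 at 1.52 Å at the product end and C7-C8 measuring 1.48 Å at the end of the path.

Now I need energies: gas-phase electronic energy is meant, counted from the path's first minimum. The origin of the energies and geometries is a neural network potential named OrbMol v2. I commit to the height of the climb, and it comes out as a barrier of 2.2 kcal/mol. For the balance of the whole step, I write down a reaction energy of -35.2 kcal/mol, from the first minimum to the last. The path was followed from a single starting conformer. The potential imitates ωB97M-V/def2-TZVPD.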